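What happens to the reacting bonds in `c1c(-c2sc(nc2)N(c2ccccc2)[CH2:7]c2ccccc2)cccc1.c1cccc2C(=O)[N:9](C(=O)c21)[O:3]>>c1ccc(cc1)[CH:7]N(c1ccccc1)c1ncc(-c2ccccc2)s1.c1c2C(=O)[N:9]([OH:3])C(c2ccc1)=O`, and how high is the barrier for this step?

In the substrate, C7 carries H7, a second hydrogen, a phenyl ring and the amine nitrogen. That nitrogen also bears a phenyl ring and a thiazole ring, and the thiazole ring carries a further phenyl group. In the phthalimide oxyl, O3 is the oxygen with the unpaired electron, and it sits on N9, which stands between two carbonyl groups. C7-H7 breaks and H7-O3 forms.

As drawn, the step is a hydrogen atom transfer to the phthalimide N-oxyl radical.

The forecaster reasoned that the phenyl ring on C7 would delocalise the developing radical and that the adjacent nitrogen would donate its lone pair into it. It expected the sharing of that lone pair with the thiazole ring and the phenyl ring on nitrogen to weaken this donation. The forecaster thought that a polar match between the oxyl and the carbon-hydrogen bond should help. The forecaster reasoned that stacking between the phthalimide face and the aromatic rings would hold the reactants together and that part of this stabilisation would be lost at the saddle point. It expected the tertiary amine to restrict approach to C7, which should push the barrier up. The forecaster pictured a slightly early but nearly central transition state. It reasoned that H7-O3 would be the shorter distance there, because oxygen-hydrogen bonds would be intrinsically shorter.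

The transition state shows 1.27 Å for H7-O3 and 1.29 Å for C7-H7 at the saddle point. Beside these stand C7-H7 at 1.09 Å in the path's first minimum and H7-O3 at 0.97 Å at the end of the path. The blind guess of 1.23 Å for H7-O3 at the transition state came out 0.04 Å too short. The guess of 1.28 Å for C7-H7 proved 0.01 Å too short. The bond between O3 and N9 appears as N9-O3 at 1.25 Å at the path's start, N9-O3 at 1.33 Å at the saddle and N9-O3 at 1.36 Å at the path's end.

How high is the step? For the energies, gas-phase electronic energy is meant, counted from the complex of the two partners. The neural network potential OrbMol v2 gave coordinates and energies. The potential mimics ωB97M-V with def2-TZVPD. The electronic energies were corrected by a small network trained on related steps at the potential's target DFT level. The step faces a barrier that comes to 18.4 kcal/mol. The blind guess of 11.0 kcal/mol for the barrier ended up 7.4 kcal/mol too low. For the products, the calculation yields an energy change of 1.0 kcal/mol, from one end of the path to the other, the products lying together as one complex. The start is one located arrangement of the partners, in one conformer, which need not be the lowest. Zero-point energy is missing from the electronic energies, and a hydrogen moves in this step.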